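`CC(C)(C)[C@H:5]([CH:2]=[CH2:1])[O:6][C:4](C)=[CH2:8]`

What stays the same comes first. Both reactions run through the same six atoms: C1, C2, C5, O6, C4 and C8. C1 and C2 form a vinyl unit on C5. C5 also bears O6. O6 is joined to C4, and C4 carries a methyl group and the methylene end C8. Here is the tert-butyl reaction: `CC(C)(C)[C@H:5]([CH:2]=[CH2:1])[O:6][C:4](C)=[CH2:8]>>CC(C)(C)/[CH:5]=[CH:2]\[CH2:1][CH2:8][C:4](C)=[O:6]`. And here is the 3-(trifluoromethyl)phenyl reaction: `C[C:4]([O:6][C@@H:5](c1cccc(C(F)(F)F)c1)[CH:2]=[CH2:1])=[CH2:8]>>C[C:4](=[O:6])[CH2:8][CH2:1]/[CH:2]=[CH:5]\c1cccc(C(F)(F)F)c1`.

I read the drawings. C8-C1 forms. O6-C5 breaks. C4-O6 rises to a double bond, and so does C5-C2. C8-C4 drops to a single bond, and so does C2-C1.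

Now the one change. The group on C5 differs. In one member, C5 is joined to a carbon carrying three methyl groups. In the other, it is joined to a ring carbon of a phenyl ring that bears a trifluoromethyl group. O6-C5 breaks at C5. The change sits directly on a reacting atom.

What does that do to the barrier? What happens to O6-C5, the bond at the changed atom? What happens to C8-C1, on the opposite side of the six atoms? I take these in turn.

The barrier needs an energy, and I fix the terms now. Unless something else is named, an energy here is an electronic energy at ωB97M-V/def2-TZVP on geometries from B3LYP-D3(BJ)/def2-SVP in the gas phase, and a barrier is counted from the reactant at its lowest located minimum. With that in place, from the tert-butyl member to the 3-(trifluoromethyl)phenyl member the barrier in electronic energy above the reactant at its lowest located minimum at ωB97M-V/def2-TZVP//B3LYP-D3(BJ)/def2-SVP in the gas phase goes down by 4.1 kcal/mol, from 39.2 kcal/mol to 35.1 kcal/mol.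

Now I look at each saddle point. In the calculation, each member has its six reacting atoms in a ring, a boat. I start with O6-C5, the bond on the changed carbon. The tert-butyl structure shows lengths of 2.42 Å for C8-C1 and 2.00 Å for O6-C5 at the transition state of the tert-butyl member. The 3-(trifluoromethyl)phenyl structure shows lengths of 2.48 Å for C8-C1 and 1.97 Å for O6-C5 at the transition state of the 3-(trifluoromethyl)phenyl member. To say how far a bond has come, I need a scale: the bond orders are of Wiberg's kind, in the IAO basis, at B3LYP-D3(BJ)/def2-SVP. Side by side, the two members are about the same in the O6-C5 distance, the share of its change in bond order that C8-C1 has made and the share of its change in bond order that O6-C5 has made, all at the transition state.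

Then C8-C1, the forming bond. I hold the two distances against each other. C8-C1 at the transition state of the tert-butyl member, 2.42 Å, is shorter than that bond at the transition state of the 3-(trifluoromethyl)phenyl member, 2.48 Å.

Which of the two bonds has come further in each member? At the transition state of the tert-butyl member, C8-C1 is less advanced than O6-C5. At the transition state of the 3-(trifluoromethyl)phenyl member, O6-C5 is further along than C8-C1.

Where on the path do the saddle points stand? The transition state is central in both members.

Where does the step end? The reaction energy in electronic energy between the separate, relaxed molecules of the two sides at ωB97M-V/def2-TZVP//B3LYP-D3(BJ)/def2-SVP in the gas phase for the tert-butyl member, -15.6 kcal/mol, is higher than that for the 3-(trifluoromethyl)phenyl member, -20.6 kcal/mol.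

I go back to the barriers once again, and the barrier in electronic energy above the reactant at its lowest located minimum at B3LYP-D3(BJ)/def2-SVP in the gas phase for the tert-butyl member, 32.2 kcal/mol, is higher than that for the 3-(trifluoromethyl)phenyl member, 28.0 kcal/mol.

And the C8-C1 distance at the transition state, does it go along with the barrier here?

In this pair the lower barrier in electronic energy above the reactant at its lowest located minimum at ωB97M-V/def2-TZVP//B3LYP-D3(BJ)/def2-SVP in the gas phase goes with the longer C8-C1 distance at the transition state.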